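In `Brc1ccc([C:3]2=[CH:9][C@@H:6]3O[C@H:7]2[CH:1]=[CH:4]3)cc1>>Brc1ccc(-[c:3]2[cH:9][cH:6]o[cH:7]2)cc1.[CH:4]#[CH:1]`, a para-bromophenyl group stands on C3, and the bromine lies on the phenyl carbon para to that bond. C3 is doubly bonded to C9, which bears one hydrogen.

As drawn, from left to right, this step is a retro-Diels-Alder loss of an alkyne from a 7-oxanorbornadiene to a furan.

What stands on the remaining reacting atoms? C6 and C7 are the two bridgeheads of the bicyclic reactant. Each bears one hydrogen and the bridging oxygen. C6 is also joined to C9 and C4, and C7 to C3 and C1. C1 and C4 carry one hydrogen each and are joined by a double bond. The para-bromophenyl group is the one substituent on any of these carbon atoms apart from hydrogen.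

How are the rings of the reactant built? Three bridges link the bridgeheads: the oxygen atom, the pair C3 and C9, and the pair C1 and C4. The two carbon bridges and the bridgeheads make up a six-membered ring. The oxygen bridge divides it into two five-membered rings.

Which bonds change in the bridge that departs? C6-C4 breaks and C7-C1 breaks. The C1-C4 double bond rises to a triple bond, and this pair of carbon atoms leaves as acetylene, `C#C`.

What is new in the ring that remains? In `Brc1ccc(-[c:3]2[cH:9][cH:6]o[cH:7]2)cc1`, the oxygen, C6, C9, C3 and C7 form a furan ring. With its double bonds written out, C6-C9 and C3-C7 rise to double bonds, and C9-C3 drops to a single bond. C3 keeps the para-bromophenyl group, and C7 lies between C3 and the oxygen.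

Barriers from the reactant at its lowest located minimum, in electronic energy, in the gas phase, on geometries optimised at B3LYP-D3(BJ)/def2-SVP.

The barrier of this step: 37.3 kcal/mol at B3LYP/def2-SVP; 37.0 kcal/mol at B3LYP-D3(BJ)/def2-SVP; the move, -0.3 kcal/mol.

Of its class 153 steps are computed alike: for them that move has a median of -0.1 kcal/mol, and eight of ten lie between -0.5 kcal/mol and +0.7 kcal/mol: this step lies inside that span.

Between B3LYP/def2-SVP and B3LYP-D3(BJ)/def2-SVP the class's median move is small, -0.1 kcal/mol: on a next step of this class computed alike it is the allowance that counts: 0.8 kcal/mol around the barrier at B3LYP/def2-SVP with the median added, as in eight of ten or more of these steps.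

On this step itself 37.3 kcal/mol with the median added gives 37.2 kcal/mol, 0.2 kcal/mol from the 37.0 kcal/mol at B3LYP-D3(BJ)/def2-SVP: within that allowance.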